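The forecaster thought of the ring before anything else. I write the step out as drawn: `O=[c:8]1[o:7][c:3](-c2ccc(-c3ncco3)o2)[n:4][s:1]1>>O=[C:8]=[O:7].c1coc(-c2ccc([C:3]#[N+:4][S-:1])o2)n1`. As drawn, from left to right, this step is a loss of carbon dioxide from a 1,3,4-oxathiazol-2-one to a nitrile sulfide.

I read the left side atom by atom. The ring has five atoms: S1, N4, C3, O7 and C8. C8 carries an outer oxygen, double-bonded. C3 is double-bonded to N4 and carries a furan ring, and that furan ring in turn bears an oxazole ring. Two ring bonds break: C3-O7 and S1-C8. On the right, C8 leaves with both oxygens as carbon dioxide. C3, N4 and S1 remain on the furan ring as a chain, drawn with a triple bond from C3 to N4 and a negative charge on S1. I commit to that reading.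

Now the forecast, one thought at a time. The forecaster reasoned that the lone pair on N4 would help C3-O7 open as the triple bond began to form. It expected C3-O7 to stretch past a single bond at the saddle point. It expected S1-C8 to stretch by a comparable fraction and to stay the longer of the two. The forecaster argued that two bonds would be lost before the products gave their full stabilization. It thought the opening should still cost energy. It thought conjugation from the furan ring should ease the barrier slightly. The forecaster pictured both bonds equally opened at the saddle point, and it concluded that the transition state would be central.

That is all the structures offer. I go to the calculation now, one question at a time. I fix the convention for energies. The level is ωB97M-V/def2-TZVP//B3LYP-D3(BJ)/def2-SVP in the gas phase and the energies are given in free energy (low modes after Grimme, 1 atm), unless something else is named; a barrier is counted from the reactant at its lowest located minimum.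

How high is the climb? The calculation gives a barrier in free energy (low modes after Grimme, 1 atm) above the reactant at its lowest located minimum at ωB97M-V/def2-TZVP//B3LYP-D3(BJ)/def2-SVP in the gas phase that comes to 40.5 kcal/mol. The blind forecast of 31.0 kcal/mol for the barrier in free energy (low modes after Grimme, 1 atm) above the reactant at its lowest located minimum at ωB97M-V/def2-TZVP//B3LYP-D3(BJ)/def2-SVP in the gas phase was 9.5 kcal/mol too low. And the step as a whole? I note a reaction energy in free energy (low modes after Grimme, 1 atm) between the separate, relaxed molecules of the two sides at ωB97M-V/def2-TZVP//B3LYP-D3(BJ)/def2-SVP in the gas phase that comes to 7.8 kcal/mol.

Now C3-O7. The optimised ring has C3-O7 measuring 1.37 Å at the reactant end of the path, and the path brings C3-O7 measuring 2.02 Å at the transition state. The forecast of 1.95 Å for C3-O7 was 0.07 Å too short, which counts as a hit.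

S1-C8 comes next. I find S1-C8 measuring 1.79 Å at the reactant end of the path, and then S1-C8 measuring 2.23 Å at the transition state. The forecast of 2.30 Å for S1-C8 was 0.07 Å too long, which counts as a hit.

I turn to the bonding. By bond order is meant the Wiberg bond order in the IAO basis, by charge the IAO charge, at B3LYP-D3(BJ)/def2-SVP. Take the two bonds that break. The bond order of C3-O7 at the transition state, 0.28, is smaller than that of S1-C8, 0.50. Two of the bonds that stay show C3-N4 with a bond order of 2.20 at the transition state and C8-O7 with a bond order of 1.55.

Charges on the ring atoms are my next stop. S1 has 0.36 e on S1 at the reactant end of the path, and the path brings 0.11 e on S1 at the transition state. For C8 I see 0.37 e on C8 at the reactant end of the path, and then 0.52 e on C8 at the transition state. On O7 I find -0.30 e on O7 at the reactant end of the path, and then -0.42 e on O7 at the transition state.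

How far has each breaking bond come? C3-O7 stands at 73% of its change in bond order, and S1-C8 stands at 51% of its change in bond order. The two breaking bonds have made 62% of their change in bond order on average. C3-O7 is further along than S1-C8 at the transition state. The forecaster's picture of both bonds equally opened does not hold. The path runs in one stage. The blind forecast that the transition state would be central does not hold: the saddle point is late.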